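`C=C(N)[C:5](=[O:8])[CH:3](C)[O:7]C`

Let us start at the board with what is drawn. C5 is a carbonyl carbon, double-bonded to O8, and it also carries a vinyl carbon with an amino group on it. Next to C5 stands C3, which bears a methyl group, a hydrogen and O7, and O7 in turn carries the methyl of a methoxy group. The step we want to follow is `C=C(N)[C:5](=[O:8])[CH:3](C)[O:7]C>>C=C(N)[C:5]1([O:7]C)[O:8][CH:3]1C`. We read off the changes: C5-O7 forms, C3-O8 forms, C3-O7 breaks, and C5-O8 drops to a single bond. The vinyl carbon and the amino group stay as drawn. On the right, C3, C5 and O8 make a three-membered ring, and C5 holds both O7 and O8.

The forecaster reasoned that the step would give up the carbonyl double bond and build a three-membered ring. It expected a price for that in the barrier. The transition state should lie late, toward the product. The forecaster pictured O8 swinging toward C3 as O7 was pushed off. C3-O7 should break first, and C5-O7 should form only afterwards. It thought the path would run in two stages. The ring would close and the methoxy group would leave C3 in the first stage. The methoxy group would settle onto C5 in the second.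

Now we turn to the calculation. Unless something else is named, an energy here is an electronic energy at B3LYP-D3(BJ)/def2-SVP in the gas phase, and a barrier is counted from the minimum at the reactant end of the path. Bond orders are Wiberg bond orders in the IAO basis and charges are IAO charges.

Our eye goes to O7 and its two carbons, C3 and C5. 50% into the stretch of the path in which the bonds change, the electronic energy at B3LYP-D3(BJ)/def2-SVP in the gas phase stands at 70.3 kcal/mol above the minimum at the reactant end of the path; C5-O7 is 1.62 Å long (bond order 0.57), C3-O8 is 2.28 Å long (0.16), C3-O7 is 2.07 Å long (0.44).

Where does the saddle point lie? The transition state comes at 56% of the stretch of the path in which the bonds change.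

How high does it stand? The calculation gives a barrier of 72.5 kcal/mol in electronic energy above the minimum at the reactant end of the path at ωB97M-V/def2-TZVP//B3LYP-D3(BJ)/def2-SVP in the gas phase. Beside it we write a barrier of 71.4 kcal/mol in electronic energy above the minimum at the reactant end of the path at B3LYP-D3(BJ)/def2-SVP in the gas phase. The blind forecast of 55.0 kcal/mol for the barrier in electronic energy above the minimum at the reactant end of the path at B3LYP-D3(BJ)/def2-SVP in the gas phase came out 16.4 kcal/mol too low. The blind forecast that the transition state would be late does not hold: the three forming and breaking bonds have made 53% of their change in bond order at the transition state, on average: by that measure (under 40% early, over 60% late) it is central; where it lies on the way, in per cent of the stretch, is another measure.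

Do the bonds change together or one after the other? Along the path C5-O7 changes before C3-O8. We mark the three forming and breaking bonds on the board: C3-O7 is half changed at 46% of the stretch of the path in which the bonds change, C5-O7 is half changed at 47% of that stretch, and C3-O8 is half changed at 68% of that stretch. The forecast that the ring would close before the methoxy group settled onto C5 does not hold. Now the sequence at O7. The blind forecast that C3-O7 would change before C5-O7 along the path stays open: the calculation does not settle it. As for the shape of the path, the forecast that the path would run in two stages does not hold: along the path the bonds change in one stage.

Next we put a finger on O8 and C3. 76% into the stretch of the path in which the bonds change, the electronic energy at B3LYP-D3(BJ)/def2-SVP in the gas phase stands at 64.5 kcal/mol above the minimum at the reactant end of the path; C5-O7 is 1.44 Å long (bond order 0.86), C3-O8 is 2.05 Å long (0.59), C3-O7 is 2.30 Å long (0.09).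

At 76% of that stretch the path is not yet at its end: the energy there lies 43.1 kcal/mol above the minimum at the product end of the path. The step carries a reaction energy of 21.4 kcal/mol in electronic energy between the minima at the two ends of the path at B3LYP-D3(BJ)/def2-SVP in the gas phase.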